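`C=[CH:4][NH:9][C:3](N)=[C:6](C)C`

Student: Looking only at the two drawn structures, how high would one put the barrier of this rearrangement, and what does the transition state look like?

Tutor: Let me begin where a forecaster began who saw nothing but the structures. The forecaster mistakenly thought of a sigmatropic shift through a chain of six atoms. It reasoned that the chain ran from the outer vinyl carbon to the carbon with the two methyl groups, but it had miscounted, as that chain has only five atoms. The forecaster pictured one single motion in which the sigma bonds and the pi bonds would all move on. The forecaster argued that the second amino group on C3 should make C6 a good nucleophilic end. It reasoned that the lone pairs on nitrogen would steady a positive charge growing on C3. The forecaster judged that the bond to be given up was weaker than the bond to be won, so the step should release energy. The two methyl groups on C6 were expected to cost something as the quaternary carbon is made. From all this the forecaster concluded that the barrier should lie under that of an all-carbon rearrangement. The forecaster inferred that the transition state would be early, since the step was expected to release energy. The departing bond should then be stretched only in part, and the arriving bond should still be long.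

Now the structures themselves. The reactant is `C=[CH:4][NH:9][C:3](N)=[C:6](C)C`, and the product is `[H]/[N:9]=[C:3](\N)[C:6](C)(C)[CH:4]=C`. In the reactant N9 carries the vinyl group through C4 and is joined to C3. C3 carries the other amino group and is doubly bonded to C6, which bears two methyl groups. In the product C4 still holds its double bond to the outer carbon. What has moved is the whole vinyl group. N9-C4 breaks, C6-C4 forms, N9-C3 rises to a double bond, and C3-C6 drops to a single bond. The reacting atoms are therefore C4, N9, C3 and C6, and at the saddle point they make a ring of four atoms.

How does that ring look once optimised? For the arriving bond the saddle point has C6-C4 measuring 1.81 Å at the transition state. The forecast of 2.25 Å for C6-C4 is 0.44 Å longer than the calculated value. In the finished product the calculation has C6-C4 measuring 1.52 Å at the product end of the path. The departing bond starts as N9-C4 measuring 1.38 Å at the reactant end of the path, and at the top it is found as N9-C4 measuring 1.56 Å at the transition state. On this second distance, the forecast of 1.92 Å for N9-C4 is 0.36 Å longer than the calculated value. The motion across the top belongs to a single imaginary frequency of 401i cm-1.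

Lengths tell where the atoms are; bond orders tell how much bonding there is. A word on definitions: the charges are IAO charges and the bond orders are of Wiberg's kind, in the IAO basis, at B3LYP-D3(BJ)/def2-SVP. In these terms C6-C4 stands at 65% of its change in bond order at the transition state, while N9-C4 stands at 32% of its change in bond order. The two bonds that only change their order appear as N9-C3 with a bond order of 1.48 and C3-C6 with a bond order of 1.03. Where does that place the saddle point between the two ends? On average the two forming and breaking bonds stand at 48% of their change in bond order. The blind forecast that the transition state would be early does not hold: this is a central transition state.

That leaves the energies, and first their convention: what follows is electronic energy at M06-2X/def2-TZVP on geometries from B3LYP-D3(BJ)/def2-SVP in the gas phase wherever nothing else is named, with each barrier counted from the minimum at the reactant end of the path. From end to end the calculation finds a -6.2 kcal/mol reaction energy in electronic energy between the minima at the two ends of the path at M06-2X/def2-TZVP//B3LYP-D3(BJ)/def2-SVP in the gas phase. The height of the four-membered saddle point was evaluated with three functionals. One gives a barrier of 59.5 kcal/mol in electronic energy above the minimum at the reactant end of the path at B3LYP-D3(BJ)/def2-SVP in the gas phase. Another gives a barrier of 57.7 kcal/mol in electronic energy above the minimum at the reactant end of the path at ωB97M-V/def2-TZVP//B3LYP-D3(BJ)/def2-SVP in the gas phase. The third yields a barrier of 60.2 kcal/mol in electronic energy above the minimum at the reactant end of the path at M06-2X/def2-TZVP//B3LYP-D3(BJ)/def2-SVP in the gas phase. As to your question of height, the blind forecast of 23.0 kcal/mol for the barrier in electronic energy above the minimum at the reactant end of the path at M06-2X/def2-TZVP//B3LYP-D3(BJ)/def2-SVP in the gas phase lies 37.2 kcal/mol under the calculated value.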